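Start with the drawing, `COC(=O)Cc1cc[c:9](-[c:2]2[n:7][o:4][c:8](=O)[o:5]2)o1>>COC(=O)Cc1cc[c:9]([N:7]=[C:2]=[O:5])o1.O=[C:8]=[O:4]`, and look at what sits on the atoms that react. C9 is a carbon of the furan, bonded directly to the furan oxygen, and it carries a five-membered ring through C2. Walk round that ring: C2 holds N7 and O5, N7 is joined to O4, and O4 and O5 are both tied to C8, a carbonyl carbon. The ester group stands well away on its methylene, on the other carbon beside the furan oxygen.

What has to happen? C9-N7 forms, while C9-C2, N7-O4 and C8-O5 break. So the furan carbon exchanges C2 for N7 as its partner. C2-O5 rises to a double bond, and O4-C8 rises to a double bond in the departing carbon dioxide. As drawn, from left to right, this step is a loss of carbon dioxide from a dioxazolone to an isocyanate (the Lossen type).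

Now you can ask two plain questions. How high is the saddle point of this step, and what number does each level of theory give for it? The saddle point and the minima on both sides were optimised at B3LYP-D3(BJ)/def2-SVP, and every other level you meet today is a single point on those geometries. For the numbers, note that what follows is electronic energy at B3LYP-D3(BJ)/def2-SVP in the gas phase, with each barrier counted from the reactant at its lowest located minimum, wherever nothing else is named. The calculation finds a barrier of 40.8 kcal/mol in electronic energy above the reactant at its lowest located minimum at B3LYP-D3(BJ)/def2-SVP in the gas phase. For the whole step you have a reaction energy that comes to -41.8 kcal/mol in electronic energy between the separate, relaxed molecules of the two sides at B3LYP-D3(BJ)/def2-SVP in the gas phase.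

What happens if you change only the basis set? The saddle point now stands at a barrier of 39.5 kcal/mol in electronic energy above the reactant at its lowest located minimum at B3LYP-D3(BJ)/6-31G(d)//B3LYP-D3(BJ)/def2-SVP in the gas phase. The two sides give a reaction energy that comes to -36.4 kcal/mol in electronic energy between the separate, relaxed molecules of the two sides at B3LYP-D3(BJ)/6-31G(d)//B3LYP-D3(BJ)/def2-SVP in the gas phase. Going from B3LYP-D3(BJ)/def2-SVP to B3LYP-D3(BJ)/6-31G(d)//B3LYP-D3(BJ)/def2-SVP, in electronic energy in the gas phase, lowers the barrier, counted from the reactant at its lowest located minimum, by 1.3 kcal/mol.

Now keep that basis set and switch the dispersion term off. You then read a barrier of 39.8 kcal/mol in electronic energy above the reactant at its lowest located minimum at B3LYP/6-31G(d)//B3LYP-D3(BJ)/def2-SVP in the gas phase. Beside it stands a reaction energy that comes to -39.8 kcal/mol in electronic energy between the separate, relaxed molecules of the two sides at B3LYP/6-31G(d)//B3LYP-D3(BJ)/def2-SVP in the gas phase.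

Next, return to the first basis set and take another functional. What do you get? The step comes out with a barrier of 47.8 kcal/mol in electronic energy above the reactant at its lowest located minimum at PBE0-D3(BJ)/def2-SVP//B3LYP-D3(BJ)/def2-SVP in the gas phase. Its two sides give a reaction energy that comes to -36.6 kcal/mol in electronic energy between the separate, relaxed molecules of the two sides at PBE0-D3(BJ)/def2-SVP//B3LYP-D3(BJ)/def2-SVP in the gas phase. Going from B3LYP-D3(BJ)/def2-SVP to PBE0-D3(BJ)/def2-SVP//B3LYP-D3(BJ)/def2-SVP, in electronic energy in the gas phase, raises the barrier, counted from the reactant at its lowest located minimum, by 7.0 kcal/mol.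

One more case remains, with a new functional and a new basis set at once. Here you find a barrier of 44.1 kcal/mol in electronic energy above the reactant at its lowest located minimum at ωB97M-V/def2-TZVP//B3LYP-D3(BJ)/def2-SVP in the gas phase. For the two sides there is a reaction energy that comes to -39.5 kcal/mol in electronic energy between the separate, relaxed molecules of the two sides at ωB97M-V/def2-TZVP//B3LYP-D3(BJ)/def2-SVP in the gas phase. Going from B3LYP-D3(BJ)/def2-SVP to ωB97M-V/def2-TZVP//B3LYP-D3(BJ)/def2-SVP, in electronic energy in the gas phase, raises the barrier, counted from the reactant at its lowest located minimum, by 3.3 kcal/mol.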